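How much energy does it take to go from left to right in `N#C[C-:7]([N+:1](C1CC1)=[CH2:9])[C:8](C(F)(F)F)=[O:2]>>N#C[C:7]1=[C:8](C(F)(F)F)[O:2][CH2:9][N:1]1C1CC1`?

As drawn, from left to right, this step is a ring closure of an acyl azomethine ylide to a 4-oxazoline.

Start with the left side. C9 is a methylene end, double-bonded to N1, and N1 carries the formal plus charge and a cyclopropyl ring. C7, next along the chain, carries the formal minus charge and the cyano group. C8 bears the trifluoromethyl group and is double-bonded to O2. The right side holds no formal charges and has a new five-membered ring. Its members are N1, C7, C8, O2 and C9.

Which bonds have to change to get there? The new bond is C9-O2, and it closes the ring. In the drawing nothing breaks. N1-C9 drops to a single bond, C8-O2 drops to a single bond, and C7-C8 rises to a double bond.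

The two atoms that meet stand at the ends of the chain C9, N1, C7, C8, O2. What charge does each of them carry, and does it shift on the way? The bond orders are of Wiberg's kind, in the IAO basis and the charges are IAO charges, at B3LYP-D3(BJ)/def2-SVP. The ylide on the left has a charge of -0.16 e on C9 at the reactant end of the path and a charge of -0.44 e on O2. Along the path the pair then shows a charge of 0.00 e on C9 at the transition state and a charge of -0.41 e on O2.

How close do C9 and O2 come at the top of the path? The optimised structures place C9-O2 at 1.99 Å, and then C9-O2 at 1.45 Å at the product end of the path.

How far has the new bond come in order, and what of the bonds around it? C9-O2 stands at 36% of its change in bond order at the transition state, with a C9-O2 bond order of 0.39. The same structure carries a C7-C8 bond order of 1.40, an N1-C9 bond order of 1.43 and a C8-O2 bond order of 1.43.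

Where between the two ends does this structure lie, and does the path pause anywhere? The transition state is early. The path runs in one stage.

That leaves the height of the climb. Unless something else is named, an energy here is an electronic energy with zero-point energy at ωB97M-V/def2-TZVP on geometries from B3LYP-D3(BJ)/def2-SVP in the gas phase and a barrier is counted from the minimum at the reactant end of the path. For this ring closure the calculation gives a barrier that comes to 3.5 kcal/mol in electronic energy with zero-point energy above the minimum at the reactant end of the path at ωB97M-V/def2-TZVP//B3LYP-D3(BJ)/def2-SVP in the gas phase.

Where does the step end? The ring on the right comes with a reaction energy of -10.9 kcal/mol in electronic energy with zero-point energy between the minima at the two ends of the path at ωB97M-V/def2-TZVP//B3LYP-D3(BJ)/def2-SVP in the gas phase.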